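Two bonds have to be made in `COC[N:5]=[N+:8]=[N-:6].C[C:7]#[C:1]c1ncco1>>COC[n:5]1[n:8][n:6][c:1](-c2ncco2)[c:7]1C`, N5-C7 and N6-C1, and no link between atoms is cut outright. As drawn, from left to right, this step is a 1,3-dipolar cycloaddition of an azide to an alkyne. The azide `COC[N:5]=[N+:8]=[N-:6]` is a chain of three nitrogens in the order N5, N8, N6, with the positive formal charge drawn on the central N8 and the negative one on the terminal N6. The other end of the chain, N5, carries a methoxymethyl group through its methylene carbon. The alkyne `C[C:7]#[C:1]c1ncco1` holds C7 and C1 in a triple bond; C7 bears a methyl group, and C1 bears an oxazole ring, attached at the ring carbon that lies between the ring's nitrogen and its oxygen. The product `COC[n:5]1[n:8][n:6][c:1](-c2ncco2)[c:7]1C` is new in its five-membered triazole ring, closed by N5-C7 and N6-C1, and it carries no formal charges. C7 and C1 now each bear a ring nitrogen beside their substituent. The geometries come from B3LYP-D3(BJ)/def2-SVP; the barriers, electronic energies in the gas phase, count from the complex of the two partners. This step's barrier reads 22.8 kcal/mol at B3LYP/def2-SVP and 21.1 kcal/mol at B3LYP-D3(BJ)/def2-SVP, a move by -1.7 kcal/mol. Eight of ten of the 34 steps of its class computed alike show a move between -2.0 kcal/mol and -0.1 kcal/mol, with a median of -1.1 kcal/mol: this step lies inside that span. The barrier at B3LYP-D3(BJ)/def2-SVP of a next step computed alike is estimated by its barrier at B3LYP/def2-SVP with the class's median added, give or take 1.0 kcal/mol: it held in eight of ten or more of these steps. Left as it stands, this step's 22.8 kcal/mol at B3LYP/def2-SVP lies 1.7 kcal/mol from its barrier at B3LYP-D3(BJ)/def2-SVP; with the median added the sum reads 21.7 kcal/mol and misses by 0.6 kcal/mol: within the allowance. This step is itself among the 34 steps counted.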